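Let us put the step on the board, with no number in hand yet: `COC(OC)[C:2]1=[CH:1][CH:4]=[CH:9][C@@H:7]1[B:5](C)C>>COC(OC)[C:2]1=[CH:7][C@@H:9]([B:5](C)C)[CH:4]=[CH:1]1`.

The forecaster thought that the migrating boron would make this step easy. Let us read the drawing with that thought in mind. The ring has five carbons: C2, C1, C4, C9 and C7. On the left the dimethylboryl group stands on C7, and C2 carries a carbon with two methoxy groups. On the right the boryl group stands on C9, the ring neighbour of C7 on the side away from C2, and the group with the two methoxy arms is still on C2. So B5-C9 forms and B5-C7 breaks. C7-C2 rises to a double bond and C4-C1 rises to a double bond, while C9-C4 drops to a single bond and C1-C2 drops to a single bond.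

As drawn, from left to right, this step is a [1,5]-sigmatropic shift of a boryl group around a cyclopentadiene ring.

The forecaster reasoned that the empty p orbital on boron would let it sit over the edge of the ring. It reasoned that boron should bond to C7 and C9 at once, in a three-centre, two-electron bridge. The forecaster pictured the ring electrons reorganising smoothly beneath that bridge. From such a bridge one would expect a nearly symmetric transition state. The forecaster expected B5-C7 to be stretched beyond a normal carbon-boron single bond. It expected B5-C9 to be almost equally long. The forecaster judged that the group on C2 should do little to the bridge. It reasoned that the two sides of the shift should lie close in energy. The forecaster concluded that a concerted shift so near to thermoneutral should have a central transition state. The forecaster guessed a free-energy barrier from this picture, and a length for each of the two bonds to boron.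

Now let us open the calculation and walk along the path, taking the bonds to boron in turn. Where do they stand at the two ends? The optimised structures give us our yardstick: B5-C7 at 1.61 Å at the reactant end of the path and B5-C9 at 1.62 Å at the product end of the path. We move up to the saddle point with the breaking bond in view. Along the path we come to B5-C7 at 1.80 Å at the transition state, and the forecast of 1.92 Å for B5-C7 came out 0.12 Å too long, which counts as a hit. For the forming bond we have B5-C9 at 1.77 Å. The forecast of 1.92 Å for B5-C9 came out 0.15 Å too long, which counts as a hit.

Lengths are one way of asking how far the shift has gone, and bond orders are another. By bond order is meant the Wiberg bond order in the IAO basis, by charge the IAO charge, at B3LYP-D3(BJ)/def2-SVP. The calculation has a bond order of 0.56 for B5-C9 at the transition state and a bond order of 0.51 for B5-C7. Around the ring we find a bond order of 1.28 for C7-C2 and a bond order of 1.46 for C4-C1. Beside them stand a bond order of 1.27 for C9-C4 and a bond order of 1.40 for C1-C2.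

How far have the bonds to boron come, then? B5-C9 stands at 59% of its change in bond order, and B5-C7 stands at 50% of its change in bond order. The two forming and breaking bonds have made 55% of their change in bond order on average, with a synchronicity of 0.92 at the transition state. The blind forecast that the transition state would be central holds: the saddle point is central.

Next come the charges on the atoms that trade partners. The migrating atom shows 0.34 e on B5 at the reactant end of the path and 0.28 e on B5 at the transition state. The carbon that lets boron go shows -0.24 e on C7 at the reactant end of the path and -0.20 e on C7 at the transition state. The carbon that receives it shows -0.15 e on C9 at the reactant end of the path and -0.20 e on C9 at the transition state.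

That leaves the energies. Energies are given in free energy (harmonic, 1 atm) at ωB97M-V/def2-TZVP//B3LYP-D3(BJ)/def2-SVP in the gas phase, unless something else is named, and a barrier is counted from the reactant at its lowest located minimum. Setting the two ends of the step side by side, we have a reaction energy in free energy (harmonic, 1 atm) between the separate, relaxed molecules of the two sides at ωB97M-V/def2-TZVP//B3LYP-D3(BJ)/def2-SVP in the gas phase that comes to 1.2 kcal/mol. For the climb to the saddle point the calculation gives a barrier of 4.9 kcal/mol in free energy (harmonic, 1 atm) above the reactant at its lowest located minimum at ωB97M-V/def2-TZVP//B3LYP-D3(BJ)/def2-SVP in the gas phase. The blind forecast of 12.0 kcal/mol for the barrier in free energy (harmonic, 1 atm) above the reactant at its lowest located minimum at ωB97M-V/def2-TZVP//B3LYP-D3(BJ)/def2-SVP in the gas phase came out 7.1 kcal/mol too high.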